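A: In `CC(=O)c1ccc(-c2cc[n:8][c:2]([N:5]=[N+:1]=[N-:9])c2)cc1>>CC(=O)c1ccc(-c2cc[n:8]3[c:2](c2)[n:5][n:1][n:9]3)cc1` one bond has to be made, N8-N9, and none has to be broken as drawn.

B: Where do those two atoms sit in the reactant?

A: N8 is the ring nitrogen of the six-membered ring, bonded to C2. C2 carries the azide chain, which runs through N5 and N1 to N9 at its end. N8-N9 forms, and a five-membered ring closes that holds C2, N5, N1, N9 and N8. The acetylphenyl group stands unchanged on both sides.

B: What is the step called?

A: As drawn, from left to right, this step is an azide-tetrazole ring closure.

B: Where do the structures come from?

A: The saddle point and the minima on both sides were optimised at B3LYP-D3(BJ)/def2-SVP. Every other level here is a single point on those geometries.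

B: Then two questions are open. How high is the barrier at each level, and which way does each single point shift it from the value at the geometry's own level?

A: Take the heights to begin with. Energies are given in electronic energy at B3LYP-D3(BJ)/def2-SVP in the gas phase, unless something else is named, and a barrier is counted from the reactant at its lowest located minimum. For the step, the calculation finds a barrier in electronic energy above the reactant at its lowest located minimum at B3LYP-D3(BJ)/def2-SVP in the gas phase that comes to 20.7 kcal/mol.

B: And with M06-2X/6-311+G(d,p) on those geometries?

A: That single point gives a barrier in electronic energy above the reactant at its lowest located minimum at M06-2X/6-311+G(d,p)//B3LYP-D3(BJ)/def2-SVP in the gas phase that comes to 22.6 kcal/mol.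

B: What about PBE0-D3(BJ)/def2-SVP?

A: There the saddle point stands at a barrier in electronic energy above the reactant at its lowest located minimum at PBE0-D3(BJ)/def2-SVP//B3LYP-D3(BJ)/def2-SVP in the gas phase that comes to 20.9 kcal/mol.

B: Now the two ends of the step. How does the closed ring compare in energy with the reactant at each level?

A: The geometry's own level has a 1.5 kcal/mol reaction energy in electronic energy between the separate, relaxed molecules of the two sides at B3LYP-D3(BJ)/def2-SVP in the gas phase. The first single point has a -2.2 kcal/mol reaction energy in electronic energy between the separate, relaxed molecules of the two sides at M06-2X/6-311+G(d,p)//B3LYP-D3(BJ)/def2-SVP in the gas phase. The second has a -2.8 kcal/mol reaction energy in electronic energy between the separate, relaxed molecules of the two sides at PBE0-D3(BJ)/def2-SVP//B3LYP-D3(BJ)/def2-SVP in the gas phase.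

B: Back to the saddle point, then. What is the shift for the first single point?

A: Set against B3LYP-D3(BJ)/def2-SVP, M06-2X/6-311+G(d,p)//B3LYP-D3(BJ)/def2-SVP raises the barrier, counted from the reactant at its lowest located minimum, by 1.9 kcal/mol, both in electronic energy in the gas phase.

B: And for the second?

A: Set against B3LYP-D3(BJ)/def2-SVP, PBE0-D3(BJ)/def2-SVP//B3LYP-D3(BJ)/def2-SVP moves the barrier, counted from the reactant at its lowest located minimum, by 0.2 kcal/mol, which counts as about the same, both in electronic energy in the gas phase.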